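`CC1(C[Si](C)(C)C)C[C:7](=[O+:5][O-:4])C1`

Two ring methylene groups flank the reacting carbon C7, which belongs to a four-membered carbocycle, and the ring carbon across from C7 carries a methyl group and a trimethylsilylmethyl group: `CC1(C[Si](C)(C)C)C[C:7](=[O+:5][O-:4])C1>>C[Si](C)(C)CC1(C)C[C:7]2(C1)[O:5][O:4]2`. The step drawn here, read from left to right, is a closure of a carbonyl oxide to a dioxirane. The reactant `CC1(C[Si](C)(C)C)C[C:7](=[O+:5][O-:4])C1` has C7 doubly bonded to O5, which bears a formal positive charge. O4 is bonded to O5 alone, stands at the end of this three-atom chain and bears a formal negative charge. C7 bears no hydrogen atom, and the oxygen chain is its sole substituent outside the ring. In the step, C7-O4 forms as a new bond between the two ends of the chain, and C7-O5 drops to a single bond. The product `CC1(C[Si](C)(C)C)C[C:7]2(C1)[O:5][O:4]2` holds a new three-membered ring of C7, O5 and O4, and neither oxygen bears a formal charge. C7 is now a spiro centre, common to that ring and the four-membered carbocycle, and bears two oxygens. The two barriers told here count from the reactant at its lowest located minimum; in this class one molecule passes through the saddle point; all at B3LYP-D3(BJ)/def2-SVP in the gas phase, the geometries and harmonic frequencies too. No vibration is ever at rest; what all of them keep at absolute zero is the zero-point energy, and its change enters the barrier. With zero-point energy the barrier of this step reads 19.2 kcal/mol, in electronic energy 20.1 kcal/mol: they differ by the correction, -0.9 kcal/mol. 32 of this class's steps give a median correction of -0.9 kcal/mol; their middle four fifths span -1.4 kcal/mol to -0.7 kcal/mol; the step told here lies inside that range. Take 0.9 kcal/mol off a further step's electronic barrier to estimate its barrier with zero-point energy; of the class's counted steps at least four in five lay within the margin, 0.5 kcal/mol. For this step the median correction gives 19.2 kcal/mol, the computed barrier 19.2 kcal/mol: a gap of 0.0 kcal/mol, inside the margin.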